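I start with what sits on the reacting atoms. The reaction as drawn is `CC[C:5]#[N+:4][CH2-:1].C[C:9]#[C:3]c1c(F)c(F)c(F)c(F)c1F>>CC[C:5]1=[N:4][CH2:1][C:3](c2c(F)c(F)c(F)c(F)c2F)=[C:9]1C`. Take the left partner. C1 is a methylene end with a formal negative charge, and it is bonded to N4. N4 has the formal positive charge. C5 stands next to N4 and carries an ethyl group. Now the right partner. C9 carries a methyl group. C3 carries the pentafluorophenyl ring, with five fluorines around it. C9-C3, like N4-C5, is drawn as a triple bond on the left and as a double bond on the right. So the two alkyne carbons stay joined.

Now the new bonds. Two form: C5-C9 and C1-C3. The carbon with the methyl group joins the carbon with the ethyl group. The carbon with the fluorinated ring joins the methylene end. The ethyl group stays on C5, the methyl group on C9 and the fluorinated ring on C3. C1 keeps its two hydrogens. N4 has C1 and C5 as its neighbours on both sides of the arrow. The formal charges on the left are gone on the right. The product holds a five-membered ring with one nitrogen and four carbons. The step drawn here, read from left to right, is a 1,3-dipolar cycloaddition of a nitrile ylide to an alkyne.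

I need my ground rules now. What follows is electronic energy at B3LYP-D3(BJ)/def2-SVP in the gas phase wherever nothing else is named, with each barrier counted from the complex of the two partners. The bond orders are of Wiberg's kind, in the IAO basis. The path runs in one stage.

That settles the terms. I walk the path from the partners toward the ring. Where does the transition state lie? The transition state comes at 29% of the stretch of the path in which the bonds change. I look at the pairs C5, C9 and C1, C3 here. 29% into the stretch of the path in which the bonds change, the electronic energy at B3LYP-D3(BJ)/def2-SVP in the gas phase stands at 9.2 kcal/mol above the complex of the two partners; C5-C9 is 2.33 Å long (bond order 0.23), C1-C3 is 2.65 Å long (0.15).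

How high is this saddle point? The calculation finds a 9.2 kcal/mol barrier in electronic energy above the complex of the two partners at B3LYP-D3(BJ)/def2-SVP in the gas phase. Beside that stands an 11.1 kcal/mol barrier in electronic energy above the complex of the two partners at ωB97M-V/def2-TZVP//B3LYP-D3(BJ)/def2-SVP in the gas phase.

How far have the bond changes come there? Judged by how far the bond changes have come at the transition state, 18% on average (under 40% early, over 60% late), the transition state is early; the per cent of the stretch says where it lies on the way, which is another measure.

I go on toward the ring. The atoms to watch stay C5, C9, C1 and C3. 76% into the stretch of the path in which the bonds change, the electronic energy at B3LYP-D3(BJ)/def2-SVP in the gas phase stands at 28.5 kcal/mol below the complex of the two partners; C5-C9 is 1.80 Å long (bond order 0.85), C1-C3 is 1.96 Å long (0.75). The point at 76% of that stretch is not the path's end: its energy stands 58.3 kcal/mol above the minimum at the product end of the path. The calculation gives a reaction energy in electronic energy between the minima at the two ends of the path at B3LYP-D3(BJ)/def2-SVP in the gas phase that comes to -86.8 kcal/mol.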